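Problem: the reaction is `O=[C:2]1O[CH:5]=[C:4](O)[CH:1]1O>>O=[C:2]1O[CH:5]1/[C:4](O)=[CH:1]/O`. How high is the barrier for this rearrangement, and what is the reaction energy? Give both in the following convention. The saddle point and the energies are the RGD1 data set's: electronic energies at B3LYP-D3/TZVP in the gas phase, each side as the set optimised it. The set assigned the saddle point to this reaction with a trained classifier and reports no path followed from it at a DFT level. Bond orders (Wiberg, IAO basis) and IAO charges are ours, at B3LYP-D3(BJ)/def2-SVP on the set's geometries.

Solution, reading the structures as drawn. The reactant `O=[C:2]1O[CH:5]=[C:4](O)[CH:1]1O` is a five-membered lactone ring: C2 is the carbonyl carbon, bonded to the ring oxygen and to C1; C1 bears a hydroxyl group; C4 bears the other hydroxyl group and is double-bonded to C5, which is bonded to the ring oxygen. The product `O=[C:2]1O[CH:5]1/[C:4](O)=[CH:1]/O` is a three-membered lactone ring made of C2, the ring oxygen and C5, with an enediol side chain hanging off C5.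

Which bonds change? C2-C5 forms and C1-C2 breaks. C1-C4 rises to a double bond, and C4-C5 drops to a single bond. So the acyl carbon C2 trades C1 for C5, and the double bond shifts across C4. The ring oxygen keeps both of its bonds.

What kind of transition state? The reacting atoms C1, C2, C5 and C4 form a ring of four atoms.

How long are the forming and breaking bonds there? The optimised saddle point has lengths of 1.80 Å for C2-C5 and 2.17 Å for C1-C2 at the transition state.

How far has each come in bond order? On the forming bond, C2-C5 stands at 49% of its change in bond order. On the breaking bond, C1-C2 stands at 65% of its change in bond order.

Where does that place the saddle point between the two sides? By the calculation, this is a central transition state.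

How high is the climb? The calculation gives a barrier above the reactant that comes to 68.1 kcal/mol.

How do the two sides compare in energy? The computed result is a reaction energy that comes to 19.7 kcal/mol.

And the way back? That leaves a 48.4 kcal/mol reverse barrier above the product.

Answer: a barrier of 68.1 kcal/mol above the reactant at B3LYP-D3/TZVP; a reaction energy of 19.7 kcal/mol at B3LYP-D3/TZVP.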